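In `[CH:6]#[N+:2][S-:3].c1cc([C:7]2=[CH:8]CCC2)ccn1>>c1cc([C@:7]23CCC[C@H:8]2[CH:6]=[N:2][S:3]3)ccn1`, the alkene carbon C7 carries a pyridine ring, joined through the ring carbon para to the pyridine nitrogen, and its partner C8 carries one hydrogen. As drawn, from left to right, this step is a 1,3-dipolar cycloaddition of a nitrile sulfide to an alkene. The nitrile sulfide `[CH:6]#[N+:2][S-:3]` is a chain of three heavy atoms: C6 carries one hydrogen and is drawn triple-bonded to N2, which bears a formal positive charge, and S3 at the other end bears a formal negative charge. The alkene `[CH:8]1=[C:7](c2ccncc2)CCC1` is a five-membered carbon ring made up of C7, C8 and three methylene groups, with C8-C7 as its double bond. The product `[CH:6]1=[N:2][S:3][C@@:7]2(c3ccncc3)CCC[C@@H:8]12` is one molecule with two fused five-membered rings. C6-C8 forms as a new bond, and S3-C7 forms as a new bond. C8-C7 drops to a single bond and is shared by the two rings. C6-N2, triple on the reactant side, is drawn double in the product. The new ring runs through C6, N2, S3, C7 and C8, and the formal charges on N2 and S3 are gone. In the product, C7 is bonded to S3, C8, a ring methylene and the pyridine ring, and C8 to C6, C7, a ring methylene and its hydrogen. Both C7 and C8 are drawn with a defined configuration. The comparison is of electronic energies in the gas phase; only the level of the energy changes: the geometries are those of B3LYP-D3(BJ)/def2-SVP; reaction energies are differences between the separate, relaxed molecules of the two sides. This step's reaction energy reads -44.0 kcal/mol at B3LYP-D3(BJ)/def2-SVP and -40.9 kcal/mol at B3LYP-D3(BJ)/def2-TZVP: the reaction energy shifts by +3.1 kcal/mol. In this class, with 792 steps counted, the shift has a median of +3.6 kcal/mol, eight of ten from +2.7 kcal/mol to +4.7 kcal/mol; among those counted, this step lies inside that span. On a further step of the class, the class's rule gives its reaction energy at B3LYP-D3(BJ)/def2-TZVP as the one at B3LYP-D3(BJ)/def2-SVP plus 3.6 kcal/mol; the margin is 1.1 kcal/mol, that span's farthest reach from its median; the margin is on the shift between the two levels alone, not on how accurate either level is. Worked on this step, -44.0 kcal/mol plus 3.6 kcal/mol makes -40.4 kcal/mol, against -40.9 kcal/mol at B3LYP-D3(BJ)/def2-TZVP; the difference, 0.5 kcal/mol, is inside the margin. This step's reaction energy is better taken from ωB97M-V/def2-TZVP, which on the same geometries gives -51.1 kcal/mol.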